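I start with what is drawn. In `CC(=O)[N-:9][N+:4](C)=[CH2:3]` the atom N9 bears the negative formal charge and is bonded to an acetyl group. N4 bears the positive formal charge and a methyl group. C3 is a methylene end, double-bonded to N4. In `N#C[CH:7]=[CH2:2]` the cyano group sits on C7, and C2 is the unsubstituted methylene end.

Now the product, `CC(=O)[N:9]1[N:4](C)[CH2:3][CH2:2][C@H:7]1C#N`. C3-C2 forms. N9-C7 forms. The drawn ring holds five atoms, with the two nitrogens side by side. C3-N4 drops to a single bond. C2-C7 drops to a single bond. The cyano carbon ends up next to the acylated nitrogen. The saddle point located for this step is the endo one.

I have one saddle point. How high does it lie? And above what? I fix a convention before I quote anything: unless something else is named, an energy here is an electronic energy at ωB97M-V/def2-TZVP on geometries from B3LYP-D3(BJ)/def2-SVP in the gas phase, and a barrier is counted from the separated molecules.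

With that settled, the computed step has a barrier of 8.3 kcal/mol in electronic energy above the separated molecules at ωB97M-V/def2-TZVP//B3LYP-D3(BJ)/def2-SVP in the gas phase.

Next, the starting point of the count. Two molecules meet here. Is there a second place to count from? For the same saddle point I get a barrier of 9.4 kcal/mol in electronic energy above the complex of the two partners at ωB97M-V/def2-TZVP//B3LYP-D3(BJ)/def2-SVP in the gas phase. How far apart do the two zeros lie at the geometry's own level? There, counted from the complex of the two partners the barrier in electronic energy at B3LYP-D3(BJ)/def2-SVP in the gas phase is 3.7 kcal/mol higher than counted from the separated molecules. One caution: in a basis of this size each partner borrows the other's basis functions once the two are close, which lowers the complex and the transition state by a few kcal/mol against the separated molecules (basis-set superposition).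

Next, the level. I keep the geometries and change only the energy evaluation. Side by side, the barrier in electronic energy above the separated molecules in the gas phase, always with the saddle point and the minima on both sides as optimised at B3LYP-D3(BJ)/def2-SVP, comes to 1.6 kcal/mol at B3LYP-D3(BJ)/def2-SVP, 6.3 kcal/mol at M06-2X/6-311+G(d,p), 3.9 kcal/mol at PBE0-D3(BJ)/def2-TZVP, 7.0 kcal/mol at ωB97X-D/6-311+G(d,p) and 8.3 kcal/mol at ωB97M-V/def2-TZVP. I note the shifts one at a time. Set against B3LYP-D3(BJ)/def2-SVP, PBE0-D3(BJ)/def2-TZVP//B3LYP-D3(BJ)/def2-SVP raises the barrier, counted from the separated molecules, by 2.3 kcal/mol, both in electronic energy in the gas phase. Set against B3LYP-D3(BJ)/def2-SVP, M06-2X/6-311+G(d,p)//B3LYP-D3(BJ)/def2-SVP raises the barrier, counted from the separated molecules, by 4.7 kcal/mol, both in electronic energy in the gas phase. Set against B3LYP-D3(BJ)/def2-SVP, ωB97X-D/6-311+G(d,p)//B3LYP-D3(BJ)/def2-SVP raises the barrier, counted from the separated molecules, by 5.5 kcal/mol, both in electronic energy in the gas phase.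

The surroundings come at the end. What does each continuum model do to the climb? Going from the gas phase to a conductor-like polarizable continuum model of toluene at B3LYP-D3(BJ)/def2-SVP, in electronic energy, raises the barrier, counted from the separated molecules, by 1.2 kcal/mol. Going from the gas phase to the SMD (solvation model based on density) continuum model of toluene at B3LYP-D3(BJ)/def2-SVP, in electronic energy, moves the barrier, counted from the separated molecules, by 0.7 kcal/mol, which counts as about the same. Going from the gas phase to a conductor-like polarizable continuum model of acetonitrile at B3LYP-D3(BJ)/def2-SVP, in electronic energy, raises the barrier, counted from the separated molecules, by 2.1 kcal/mol. Going from the gas phase to the SMD (solvation model based on density) continuum model of acetonitrile at B3LYP-D3(BJ)/def2-SVP, in electronic energy, moves the barrier, counted from the separated molecules, by 1.0 kcal/mol, which counts as about the same.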